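Let us start with what all four paths share. The same two molecules stand on the board. One partner is `CC(=O)[N-:2][N+:3](C)=[CH2:4]`. There N2 carries the negative charge and the acetyl group, N3 carries the positive charge and a methyl group, and C4 is the methylene carbon double-bonded to N3. The other partner is `C=CC[CH:8]=[CH2:7]`. Here we watch one of its two alkene units: C7 is the methylene end, and C8 is the carbon that bears the allyl group. The molecule's other double bond stays as drawn in every product. In all four paths, two new bonds form, one at C4 and one at N2. C4-N3 drops to a single bond, and the alkene bond between C7 and C8 drops to a single bond. Every product holds a five-membered ring with two adjacent nitrogens.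

Now the fork. Which alkene carbon goes to which end of the partner? In one pair of paths, C4-C8 forms and N2-C7 forms, and the substituted carbon ends up bonded to carbon: `CC(=O)[N-:2][N+:3](C)=[CH2:4].C=CC[CH:8]=[CH2:7]>>C=CC[C@H:8]1[CH2:4][N:3](C)[N:2](C(C)=O)[CH2:7]1`. In the other pair, C4-C7 forms and N2-C8 forms, and the substituted carbon ends up bonded to nitrogen: `CC(=O)[N-:2][N+:3](C)=[CH2:4].C=CC[CH:8]=[CH2:7]>>C=CC[C@H:8]1[N:2](C(C)=O)[N:3](C)[CH2:4][CH2:7]1`. Each pair leads to one product, `C=CC[C@H:8]1[CH2:4][N:3](C)[N:2](C(C)=O)[CH2:7]1` for the pair with C4-C8 and `C=CC[C@@H:8]1[CH2:7][CH2:4][N:3](C)[N:2]1C(C)=O` for the pair with C4-C7, and each pair runs through an endo and an exo transition state. That gives us our open questions. What do the four transition states look like? What barrier does each path have? Do the two connections part the barriers, or do the two shapes?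

To gauge the new bonds we need a measure, and by bond order is meant the Wiberg bond order in the IAO basis, at B3LYP-D3(BJ)/def2-SVP. We begin with the connection of the substituted carbon to carbon. Its endo transition state has C4-C8 at 2.25 Å and N2-C7 at 2.28 Å at the transition state of the endo substituted carbon at carbon path, and the two forming bonds have made 31% of their change in bond order on average. Its exo transition state has C4-C8 at 2.27 Å and N2-C7 at 2.28 Å at the transition state of the exo substituted carbon at carbon path, and the two forming bonds have made 30% of their change in bond order on average. Turning to the connection at nitrogen, the exo transition state has C4-C7 at 2.21 Å and N2-C8 at 2.36 Å at the transition state of the exo substituted carbon at nitrogen path, and the two forming bonds have made 30% of their change in bond order on average. The endo transition state there has C4-C7 at 2.14 Å and N2-C8 at 2.41 Å at the transition state of the endo substituted carbon at nitrogen path, and the two forming bonds have made 33% of their change in bond order on average.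

We come to the heights of the four barriers, and energies are given in electronic energy at ωB97M-V/def2-TZVP//B3LYP-D3(BJ)/def2-SVP in the gas phase, unless something else is named, and a barrier is counted from the separated molecules. The calculation sets the four paths side by side, in rising order of the barrier in electronic energy above the separated molecules at ωB97M-V/def2-TZVP//B3LYP-D3(BJ)/def2-SVP in the gas phase: the endo substituted carbon at nitrogen path, 10.3 kcal/mol, and the exo substituted carbon at nitrogen path, 11.1 kcal/mol, about the same; the exo substituted carbon at carbon path, 13.0 kcal/mol, and the endo substituted carbon at carbon path, 13.7 kcal/mol, about the same. For the two paths that join the substituted carbon to nitrogen, the barrier in electronic energy above the separated molecules at ωB97M-V/def2-TZVP//B3LYP-D3(BJ)/def2-SVP in the gas phase of the endo substituted carbon at nitrogen path and that of the exo substituted carbon at nitrogen path lie 0.8 kcal/mol apart, which counts as about the same. Can we separate this pair? The endo substituted carbon at nitrogen path and the exo substituted carbon at nitrogen path lie too close to name a winner. Across the fork, the barrier in electronic energy above the separated molecules at ωB97M-V/def2-TZVP//B3LYP-D3(BJ)/def2-SVP in the gas phase of the exo substituted carbon at carbon path lies 2.7 kcal/mol above that of the endo substituted carbon at nitrogen path. Staying with the endo shape on both sides of the fork, the barrier in electronic energy above the separated molecules at ωB97M-V/def2-TZVP//B3LYP-D3(BJ)/def2-SVP in the gas phase of the endo substituted carbon at carbon path lies 3.4 kcal/mol above that of the endo substituted carbon at nitrogen path. The whole series spans a range of 3.4 kcal/mol between the lowest and the highest value of the barrier in electronic energy above the separated molecules at ωB97M-V/def2-TZVP//B3LYP-D3(BJ)/def2-SVP in the gas phase in the series.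

What sets the transition states apart? We take the balance between the two new bonds. In rising order of the synchronicity at the transition state: the endo substituted carbon at nitrogen path, 0.74; the exo substituted carbon at nitrogen path, 0.83; the endo substituted carbon at carbon path, 0.90, and the exo substituted carbon at carbon path, 0.92, about the same. Which of the two new bonds has come further on the endo substituted carbon at nitrogen path? At the transition state of the endo substituted carbon at nitrogen path, N2-C8 is less advanced than C4-C7. And where do the transition states stand along their paths? The transition state is early in all four paths.

We turn to the product side, with the four paths set out in rising order of the reaction energy in electronic energy between the separate, relaxed molecules of the two sides at ωB97M-V/def2-TZVP//B3LYP-D3(BJ)/def2-SVP in the gas phase: the endo substituted carbon at nitrogen path, -51.4 kcal/mol, and the exo substituted carbon at nitrogen path, -51.4 kcal/mol, about the same; the endo substituted carbon at carbon path, -49.8 kcal/mol, and the exo substituted carbon at carbon path, -49.8 kcal/mol, about the same. Does the reaction energy go along with the barrier here? Among the four paths, in every pair that differs in both, the lower barrier in electronic energy above the separated molecules at ωB97M-V/def2-TZVP//B3LYP-D3(BJ)/def2-SVP in the gas phase goes with the lower reaction energy between the separate, relaxed molecules of the two sides.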